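`c1(c[cH:9][c:1](cn1)-[c:2]1[c:6]([c:12](nn[c:3]1C)[Cl:8])-[c:7]1[c:4](cc(F)c[c:11]1[F:10])[F:5])Cl`

A pyridazine ring stands at the centre of this molecule. A single bond C6-C7 joins it to a trifluorophenyl ring, and a single bond C2-C1 joins it to a chloropyridyl ring, while a methyl group sits on C3.

`c1(c[cH:9][c:1](cn1)-[c:2]1[c:6]([c:12](nn[c:3]1C)[Cl:8])-[c:7]1[c:4](cc(F)c[c:11]1[F:10])[F:5])Cl`

The moving part is C6-C7. The geometries and energies come from the neural network potential OrbMol v2. What kind of motion is this? The step is a biaryl-type turn through the plane. What sits around the axis? Of the four atoms beside the axis, C2 bears an aryl ring, C12 bears a chlorine, C4 bears a fluorine and C11 bears a fluorine.

The forecaster reasoned that the start had to stand nearly perpendicular, since sharing electrons between the electron-poor rings gained little against the crowding beside the axis. The forecaster also pictured the pyridyl ring standing upright and perhaps stacking against the fluorinated ring, enough to tilt the geometry a little away from square. In the flat form, the forecaster saw, the fluorine on C4 had to pass the chlorine on C12 while the fluorine on C11 passed the pyridyl ring on C2. That ring, the forecaster thought, could present its ipso carbon and ring face and soften the contact, yet the methyl on C3 buttressed it from the far side. The chlorine side seemed freer to the forecaster, with the ring nitrogen beside C12 offering no buttress and the angles at C6 and C7 able to splay. Fluorine's small size, the forecaster judged, kept the cost well below that of a fully locked biaryl, although simultaneous passages still looked expensive.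

Now to the calculation. The potential stands in for ωB97M-V/def2-TZVPD. How far does the axis carry the rings? At the transition state the twist of one ring against the other comes to 4°; it is about 75° at the start and about 75° at the end. How far off was the forecaster's start? For the twist at the start the guess was 83°, about 8° too wide. Which atoms meet on the way? At the saddle point C12 faces C4 and C2 faces C11. The dihedral angle C12-C6-C7-C11 measures 172° in the transition state. Where C12 passes C4, the nearest approach is Cl8···F5 at 2.62 Å. Where C2 passes C11, the nearest approach is C1···F10 at 2.47 Å. The angle C12-C6-C7 reads 126° at the transition state, against 122° at the start and 122° at the end. Does anything else move? C2-C1 turns as well on the way. What does the passage cost you? Gas-phase electronic energy is meant, measured from the first minimum, save where noted. The calculation finds a climb of 35.6 kcal/mol in electronic energy to the saddle point and a barrier of 36.8 kcal/mol in free energy at 298 K, Grimme's treatment of low modes. The barrier rests on one starting conformer. And the forecaster's figure? For the barrier in electronic energy the guess was 20.0 kcal/mol, 15.6 kcal/mol too low. Where does the journey finish? End minus start is 0.0 kcal/mol in electronic energy, too little to call one the lower. In free energy at 298 K the end lies at 0.0 kcal/mol against the start. And the other direction? A turn in the opposite sense is equivalent in the drawing, as one ring is symmetric about the axis, and was not computed.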